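In `[CH2:1]=[S+:8][O-:5].O=C(C1CC1)[CH:6]=[CH2:3]>>O=C(C1CC1)[C@H:6]1[CH2:1][S:8][O:5][CH2:3]1`, the alkene carbon C6 carries one hydrogen and a carbonyl group whose carbon bears a cyclopropyl ring, and its partner C3 is a methylene end with two hydrogens. As drawn, from left to right, this step is a 1,3-dipolar cycloaddition of a sulfine (a thiocarbonyl oxide) to an alkene. Two molecules stand on the left. The sulfine `[CH2:1]=[S+:8][O-:5]` is a chain of three heavy atoms: the methylene carbon C1 is double-bonded to S8, which bears a formal positive charge, and S8 is single-bonded to O5, which bears a formal negative charge. The other molecule, `[CH2:3]=[CH:6]C(=O)C1CC1`, is a vinyl ketone with its double bond between C6 and C3. One molecule stands on the right: `O=C(C1CC1)[C@@H:6]1[CH2:3][O:5][S:8][CH2:1]1`, a five-membered ring of three carbons, S8 and O5, with sulfur and oxygen adjacent. Two new bonds are present on the product side: C1-C6 joins the methylene end of the sulfine to the carbon bearing the carbonyl group, and O5-C3 joins the sulfine oxygen to the methylene end of the alkene. C1-S8 drops to a single bond, and C6-C3 drops to a single bond. The formal charges on S8 and O5 are gone in the product. C6 is a stereocentre there, drawn with one defined configuration, its four substituents being hydrogen, the carbonyl carbon, C1 and C3. The geometries come from B3LYP-D3(BJ)/def2-SVP and stay the same at both levels; a reaction energy is the difference between the separate, relaxed molecules of the two sides; all energies are electronic energies in the gas phase. This step's reaction energy reads -44.0 kcal/mol at B3LYP-D3(BJ)/def2-SVP and -35.2 kcal/mol at ωB97M-V/def2-TZVP; that is a shift of +8.8 kcal/mol. For this class (512 counted steps), the shift has its median at +8.1 kcal/mol; +6.5 kcal/mol to +9.6 kcal/mol holds eight of ten; this step is among those counted and lies inside that span. On a further step of the class, its reaction energy at B3LYP-D3(BJ)/def2-SVP plus 8.1 kcal/mol stands for the one at ωB97M-V/def2-TZVP, usually to within 1.6 kcal/mol (how far the span above reaches from its median); such a margin covers the move from one level to the other and says nothing of the error left at the second. This step by the rule: -44.0 kcal/mol plus 8.1 kcal/mol comes to -35.9 kcal/mol, against -35.2 kcal/mol at ωB97M-V/def2-TZVP; the difference, 0.7 kcal/mol, is inside the margin.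

How often such an estimate holds was counted on some computed cases of the class; for further cases it may hold less often.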